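The question is how high the barriers are on the four paths by which `C=C/C=C/[N+](=O)[O-]` and `C=CC(=O)NC` can join into a six-membered ring, and what separates their transition states.

Start with the structures as drawn. In `O=[N+]([O-])/[CH:3]=[CH:9]/[CH:1]=[CH2:8]` the nitro group sits on C3, and C3 is double-bonded to C9. C9 is joined by a single bond to C1, and C1 is double-bonded to the methylene end C8. The diene thus has the nitro group on one terminus and none on the other. In `CNC(=O)[CH:6]=[CH2:5]` the methylamide group sits on C6, and C6 is double-bonded to the methylene end C5.

Any path must join the diene termini, C3 and C8, to the two alkene carbons, C5 and C6. Two bonds form. In every path C1-C9 rises to a double bond, while C8-C1, C9-C3 and C5-C6 each drop to a single bond. The atoms can be paired in two ways. The ortho paths form C8-C5 and C3-C6, and the nitro and amide groups end up on neighbouring ring carbons, as in `CNC(=O)[C@H:6]1[CH2:5][CH2:8][CH:1]=[CH:9][C@H:3]1[N+](=O)[O-]` and `CNC(=O)[C@H:6]1[CH2:5][CH2:8][CH:1]=[CH:9][C@@H:3]1[N+](=O)[O-]`. The meta paths form C8-C6 and C3-C5, and C5 then lies between the two ring carbons that bear the groups, as in `CNC(=O)[C@H]1CC=C[C@@H]([N+](=O)[O-])C1` and `CNC(=O)[C@@H]1CC=C[C@@H]([N+](=O)[O-])C1`. Each pairing comes as an endo path and an exo path, and these two give stereoisomers.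

The forecaster mistakenly reasoned that the nitro group on C3 would concentrate the nucleophilic character of the diene at C8, which this π acceptor in fact makes the electrophilic end. It expected that the amide group would make C5 the electrophilic terminus of the alkene. On that basis the forecaster judged that bonding C8 to C5 would give the better orbital match. On the same mistaken view of the diene, the meta pair should lie higher, because it would pair C3, taken to be the weakly nucleophilic end, with the electrophilic C5. The forecaster expected that the endo arrangement would gain contacts of the amide group within each pairing, and that the exo arrangement would lose them. The forecaster expected that the barriers would rise from the endo ortho path through the exo ortho path and the endo meta path to the exo meta path.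

Unless something else is named, an energy here is an electronic energy at ωB97M-V/def2-TZVP on geometries from B3LYP-D3(BJ)/def2-SVP in the gas phase, and a barrier is counted from the separated molecules. The blind forecast that the barriers would rise in the order the endo ortho path, the exo ortho path, the endo meta path and the exo meta path holds as far as the calculation tells them apart: in rising order of the barrier in electronic energy above the separated molecules at ωB97M-V/def2-TZVP//B3LYP-D3(BJ)/def2-SVP in the gas phase: the endo ortho path, 13.1 kcal/mol; the exo ortho path, 14.2 kcal/mol; the exo meta path, 16.3 kcal/mol, and the endo meta path, 16.6 kcal/mol, about the same.

Between the two ortho paths, the endo ortho path is favoured over the exo ortho path, of the paths computed. In the calculation, the barrier in electronic energy above the separated molecules at ωB97M-V/def2-TZVP//B3LYP-D3(BJ)/def2-SVP in the gas phase of the exo ortho path lies 1.1 kcal/mol above that of the endo ortho path. Between the two endo paths, the barrier in electronic energy above the separated molecules at ωB97M-V/def2-TZVP//B3LYP-D3(BJ)/def2-SVP in the gas phase of the endo meta path lies 3.5 kcal/mol above that of the endo ortho path. The barrier in electronic energy above the separated molecules at ωB97M-V/def2-TZVP//B3LYP-D3(BJ)/def2-SVP in the gas phase of the endo ortho path lies 3.2 kcal/mol below that of the exo meta path. The four paths span a range of 3.5 kcal/mol between the lowest and the highest value of the barrier in electronic energy above the separated molecules at ωB97M-V/def2-TZVP//B3LYP-D3(BJ)/def2-SVP in the gas phase in the series.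

Next come the transition states. Each holds a ring of six reacting atoms, with the diene s-cis. The opening question is how the two forming distances compare within each path.

For the ortho pairing, C8-C5 at the transition state of the endo ortho path, 2.10 Å, is shorter than C3-C6, 2.43 Å, and C3-C6 at the transition state of the exo ortho path, 2.46 Å, is longer than C8-C5, 2.09 Å. For the meta pairing, C3-C5 at the transition state of the exo meta path, 2.16 Å, is shorter than C8-C6, 2.34 Å, and C3-C5 at the transition state of the endo meta path, 2.18 Å, is shorter than C8-C6, 2.32 Å.

The next question is how far these bonds have come. The bond orders are of Wiberg's kind, in the IAO basis, at B3LYP-D3(BJ)/def2-SVP. On the ortho side, the two forming bonds have made 34% of their change in bond order on average at the transition state of the endo ortho path, and the two forming bonds have made 34% of their change in bond order on average at the transition state of the exo ortho path. On the meta side, the two forming bonds have made 34% of their change in bond order on average at the transition state of the exo meta path, and the two forming bonds have made 35% of their change in bond order on average at the transition state of the endo meta path. The transition state is early in all four paths. As for the balance between the two forming bonds, in rising order of the synchronicity at the transition state: the endo ortho path, 0.74, and the exo ortho path, 0.74, about the same; the exo meta path, 0.91, and the endo meta path, 0.92, about the same.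

The four products remain. In the calculation, in rising order of the reaction energy in electronic energy between the separate, relaxed molecules of the two sides at ωB97M-V/def2-TZVP//B3LYP-D3(BJ)/def2-SVP in the gas phase: the exo meta path, -49.9 kcal/mol, and the exo ortho path, -49.7 kcal/mol, about the same; the endo ortho path, -48.2 kcal/mol, and the endo meta path, -47.3 kcal/mol, about the same. Does the reaction energy go along with the barrier here? Among the four paths, in two of the three pairs that differ in both, the lower barrier in electronic energy above the separated molecules at ωB97M-V/def2-TZVP//B3LYP-D3(BJ)/def2-SVP in the gas phase goes with the higher reaction energy between the separate, relaxed molecules of the two sides, in the other one with the lower: the two do not go one way together; in two further pairs the barrier differs though the reaction energy does not.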